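`Br[c:1]1[cH:4][cH:2]o[cH:3]1.C[C:9]([N+](=O)[O-])=[CH2:7]`

Two bonds have to be made in this step, C2-C9 and C3-C7, and as drawn none has to be broken. The partners are the bromofuran `Br[c:1]1[cH:4][cH:2]o[cH:3]1` and the nitroalkene `C[C:9]([N+](=O)[O-])=[CH2:7]`. C2 and C3 are the two ring carbons next to the furan oxygen. C9 is the alkene carbon that bears both the methyl group and the nitro group, and C7 is the methylene end. Within the furan, C2-C4 drops to a single bond and C1-C3 drops to a single bond, while C4-C1 rises to a double bond. In the alkene, C9-C7 drops to a single bond. The result is the oxygen-bridged bicycle `C[C@:9]1([N+](=O)[O-])[C@@H:2]2O[C@@H:3]([C:1](Br)=[CH:4]2)[CH2:7]1`, in which the bromine stays on C1 of the remaining double bond.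

At the saddle point the reacting atoms form a ring of six atoms, and the approach located is the endo one. The saddle point and the minima on both sides were optimised at B3LYP-D3(BJ)/def2-SVP in the gas phase; each further level enters as a single point on those geometries. What is open is this: how high is the barrier at the geometry's own level, what does each of the other levels give for the same saddle point, and what does each give for the reaction energy?

As to convention, energies are given in electronic energy at B3LYP-D3(BJ)/def2-SVP in the gas phase, unless something else is named, and a barrier is counted from the separated molecules. For the climb to the saddle point, the barrier in electronic energy above the separated molecules in the gas phase, always with the saddle point and the minima on both sides as optimised at B3LYP-D3(BJ)/def2-SVP, comes to 11.2 kcal/mol at B3LYP-D3(BJ)/def2-SVP, 15.2 kcal/mol at B3LYP-D3(BJ)/def2-TZVP, 8.2 kcal/mol at PBE0-D3(BJ)/def2-SVP and 14.5 kcal/mol at ωB97X-D/def2-SVP.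

The reaction energies are treated separately. At the geometry's own level the calculation finds a reaction energy in electronic energy between the separate, relaxed molecules of the two sides at B3LYP-D3(BJ)/def2-SVP in the gas phase that comes to -14.3 kcal/mol. With the other basis set the single points yield a reaction energy in electronic energy between the separate, relaxed molecules of the two sides at B3LYP-D3(BJ)/def2-TZVP//B3LYP-D3(BJ)/def2-SVP in the gas phase that comes to -9.3 kcal/mol. The next level in the series returns a reaction energy in electronic energy between the separate, relaxed molecules of the two sides at PBE0-D3(BJ)/def2-SVP//B3LYP-D3(BJ)/def2-SVP in the gas phase that comes to -23.1 kcal/mol. The remaining level has a reaction energy in electronic energy between the separate, relaxed molecules of the two sides at ωB97X-D/def2-SVP//B3LYP-D3(BJ)/def2-SVP in the gas phase that comes to -19.9 kcal/mol.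

There remain the shifts of the barrier against the geometry's own level, in the same order of levels. In electronic energy in the gas phase, the change from B3LYP-D3(BJ)/def2-SVP to B3LYP-D3(BJ)/def2-TZVP//B3LYP-D3(BJ)/def2-SVP raises the barrier, counted from the separated molecules, by 4.0 kcal/mol. In electronic energy in the gas phase, the change from B3LYP-D3(BJ)/def2-SVP to PBE0-D3(BJ)/def2-SVP//B3LYP-D3(BJ)/def2-SVP lowers the barrier, counted from the separated molecules, by 3.0 kcal/mol. In electronic energy in the gas phase, the change from B3LYP-D3(BJ)/def2-SVP to ωB97X-D/def2-SVP//B3LYP-D3(BJ)/def2-SVP raises the barrier, counted from the separated molecules, by 3.3 kcal/mol. Outside that comparison, ωB97M-V/def2-TZVP, which benchmarks usually find more accurate, gives this step a barrier of 16.6 kcal/mol and a reaction energy of -18.7 kcal/mol on the same geometries.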